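Study note, to reread later. The step as drawn: `CC(C)(C)O[C@:1](Oc1ccccc1)([N@@H+:5]1CCc2ccccc2[C@@H]1C(=O)Nc1ccc(O)cc1)[O-:10].c1ccc[nH:6][c:9]1=[O:11]>>c1(NC(=O)[C@@H]2[N:5]([C@@:1]([OH:10])(Oc3ccccc3)OC(C)(C)C)CCc3c2cccc3)ccc(cc1)O.c1ccc[n:6][c:9]1[OH:11]`

The forecaster reasoned at once that a negative oxygen and a positive nitrogen on C1 should be very unfavourable in the gas phase. It concluded that neutralising them should be strongly downhill. It argued that the change of the pyridone into its hydroxypyridine tautomer should help.

Then came the question of which proton would move first. The forecaster judged O10 to be by far the strongest base present. It expected N6-H6 to be strongly polarised towards O10 in the reactants. It therefore expected a very asynchronous transfer, with H6 moving first and almost completely. The forecaster pictured O10-H6 in the transition structure as a slightly stretched hydroxyl bond. It expected the remaining barrier to be mostly the transfer of H5 from N5 to O11. The forecaster assumed that H5 would be acidic and that O11 would be a good acceptor. It reasoned that this second transfer should be fairly advanced but unfinished.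

For the energy, the forecaster expected a strongly exothermic step with short contacts in the reactants. It reasoned that the barrier should mainly reflect a slight reorganisation of the cyclic array and the loss of some of those contacts.

Now the drawing itself. C1 carries a tert-butoxy oxygen, a phenoxy oxygen, O10 and N5. O10 has the formal negative charge, and N5 has the formal positive charge and holds H5. In the pyridone, H6 sits on N6 and C9 bears O11. O10-H6 and H5-O11 form; N5-H5 and N6-H6 break.

The change drawn is a proton relay via 2-pyridone that turns a zwitterionic tetrahedral adduct into the neutral one.

The energies and coordinates are those of a neural network potential named OrbMol v2.

The zero is the minimum at the start of the path, in gas-phase electronic energy; at the reactant end the molecules form one complex.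

For the overall change the calculation returns a -1.5 kcal/mol reaction energy between the path's two minima, the products lying together as one complex. At this level, and between these two complexes, the step is less exothermic than the forecaster expected. The climb itself comes out as a barrier of 6.1 kcal/mol. The blind guess of 3.0 kcal/mol for the barrier lay 3.1 kcal/mol too low. Only one starting conformer and arrangement of the partners was followed.

On to the geometry, with the breaking bonds taken up ahead of the forming ones. In the reactants the computed structure has N5-H5 at 1.05 Å at the path's start and an N6-H6 distance of 1.05 Å at the path's reactant end. Now the saddle point. N5-H5 in the transition state, 1.14 Å, is shorter than N6-H6, 1.36 Å.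

Bond orders are Wiberg's, by GFN2-xTB. The same two bonds carry an N5-H5 bond order of 0.63 at the saddle and an N6-H6 bond order of 0.34. Beyond the bonds to hydrogen, the computed saddle point has a C1-O10 bond order of 1.12 and an O11-C9 bond order of 1.37.

On the product side the forming bonds appear with an O10-H6 length of 0.99 Å at the path's end and an H5-O11 distance of 1.00 Å at the product end of the path.

Back at the saddle point, the O10 side shows an O10-H6 bond order of 0.52 in the transition structure with an O10-H6 length of 1.14 Å in the transition structure. The guess of 1.05 Å for O10-H6 was 0.09 Å too short.

The O11 side carries an H5-O11 bond order of 0.25 with H5-O11 measuring 1.41 Å at the saddle. The forecast of 1.35 Å for H5-O11 turned out 0.06 Å too short. The potential imitates ωB97M-V in def2-TZVPD. A fit to DFT on steps of this kind lowered the energy of the saddle point by three tenths of a kcal/mol. Zero-point energy is missing from the electronic energies, and a hydrogen moves in this step.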